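How far along its path does the saddle point of this step lie, and does that go with the other steps of its class?

Let us begin at the reactant end of the path, where every bond is still as drawn. Two molecules stand there: `C[O:2][C:3][O:7]C` and `O=C1OCC[C:9]1=[CH2:4]`. Take the one on the left. It is dimethoxycarbene. Its central atom, C3, is a carbon with two neighbours, O2 and O7, and each of those oxygens carries a methyl group. C3 has no hydrogen, and the two methoxy groups are all that it bears.

The molecule on the right is a lactone, a cyclic ester. Its ring has five members, four carbons and one oxygen. Two of the ring carbons are methylene groups, one is the carbonyl carbon of the ester group, and the remaining one is C9. C9 stands directly beside the carbonyl carbon on one side and beside a ring methylene group on the other. Outside the ring, C9 is joined by a double bond to C4. C4 is a methylene end, and it bears nothing but its two hydrogens.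

Here is the whole step as drawn: `C[O:2][C:3][O:7]C.O=C1OCC[C:9]1=[CH2:4]>>C[O:2][C@:3]1([O:7]C)[CH2:4][C@:9]12CCOC2=O`.

The step drawn here, read from left to right, is an addition of a singlet carbene to an alkene (cyclopropanation).

Now read the two sides against each other. On the right, C3 is bonded to C4 and to C9, so two new bonds are needed, and both of them start from the same carbon. C3-C4 forms. C3-C9 forms. C4-C9 drops to a single bond. No bond breaks in this step.

The product holds a three-membered ring, and this ring shares one carbon with the five-membered lactone ring. That shared carbon is C9, a spiro centre with four carbon neighbours: C3, C4, the carbonyl carbon and a ring methylene carbon. C3 now has four neighbours too: O2, O7, C4 and C9. C4 has become a ring methylene group. The ester group and the two ring methylene groups of the lactone appear unchanged on both sides of the drawing. The two methoxy groups stay on C3 from one end of the path to the other.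

How far a bond has come means the share that it has made of its change in Wiberg bond order between the path's two ends; energies are electronic, at B3LYP-D3(BJ)/def2-SVP, in the gas phase, counted from the complex of the two partners.

7.6 kcal/mol is the barrier, -30.6 kcal/mol the reaction energy.

The saddle point has C3-C4 at 2.07 Å (bond order 0.41) and C3-C9 at 2.70 Å (bond order 0.19).

At the saddle point the two forming bonds have come 32% of their way on the mean; its class, 40 steps computed alike, has a median of 34%, with eight of ten from 24% to 38%: this step lies inside that span.

Up to a reaction energy of -47.4 kcal/mol, their median, these steps make up the more downhill half, with saddle points at a median of 36%; the other half at 32%: 4 points apart, the more downhill half the further along, but step by step the tie runs the other way (a correlation of +0.31 between reaction energy and progress): in this class the two halves do not part clearly; this step is of the less downhill half.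

Beside two other classes computed alike, from the most downhill on, each with its median reaction energy and the median of how far the bonds have come at its saddle points: this step's own class, 40 steps: -47.4 kcal/mol, 34%; 97 steps of the kind a [2,3]-sigmatropic rearrangement of an allylic sulfoxide or selenoxide (the Mislow-Evans type): -10.3 kcal/mol, 45%; 35 steps of the kind a [2+2] cycloreversion of a cyclobutanone to a ketene and an alkene: +22.7 kcal/mol, 52%.

Eight of ten or more of the steps of this step's class keep within 10 points of its median; allow for as much on a next step of the class. At the more reliable ωB97M-V/def2-TZVP the median reaction energy for the [2,3]-sigmatropic rearrangement of an allylic sulfoxide or selenoxide would be about -1 kcal/mol in place of -10.3 kcal/mol. By experiment, the equilibrium between an allylic sulfoxide and its sulfenate usually lies on the side of the sulfoxide.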